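Student: How high does this four-atom exchange climb, and what does its transition state look like?

Tutor: Let us begin with what the forecaster had in hand: the structures, the bonds that change and the question, and no number from the calculation at all. Here is the step as drawn: `C[C:6](N)=[O:4].C=[N:5][CH:8](C)C>>C=[N:5][C:6](C)(N)[O:4][CH:8](C)C`. Partner A is `C[C:6](N)=[O:4]`, which bears O4 and C6, and partner B is `C=[N:5][CH:8](C)C`, which bears N5 and C8. Now read the two sides against each other. N5 starts on C8 and ends on C6, and O4 ends on C8. So N5-C6 forms, C8-O4 forms, C8-N5 breaks and C6-O4 drops to a single bond. The double bond from N5 to the methylene end stays as drawn. The reacting atoms C6, O4, C8 and N5 make a ring of four atoms at the transition state.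

The forecaster reasoned that several features should push the barrier up. It reasoned that C6 would give up the stabilisation that the amino nitrogen lends the carbonyl group on becoming tetrahedral. It thought that a carbonyl oxygen should be a weak nucleophile toward an unactivated secondary carbon. It argued that N5 would have to serve as leaving group and as nucleophile in one motion, and that the four atoms would be forced into a tight rectangle with poor overlap. It assumed that no acid or base would be there to help. The forecaster, mistakenly counting the imine as lost when its double bond in fact survives, judged that trading an amide carbonyl and an imine for the new tetrahedral carbon should cost energy overall. From that, it expected the transition state to resemble the product. The bond from C8 to N5 should already be well stretched, and the bond from N5 to C6 should be largely formed.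

What, then, does the calculation say about the climb? The level is M06-2X/def2-TZVP//B3LYP-D3(BJ)/def2-SVP in the gas phase and the energies are given in electronic energy, unless something else is named; a barrier is counted from the separated molecules. A first figure is a 71.0 kcal/mol barrier in electronic energy above the separated molecules at B3LYP-D3(BJ)/def2-SVP in the gas phase. The reference figure is a 78.6 kcal/mol barrier in electronic energy above the separated molecules at M06-2X/def2-TZVP//B3LYP-D3(BJ)/def2-SVP in the gas phase. The blind forecast of 48.0 kcal/mol for the barrier in electronic energy above the separated molecules at M06-2X/def2-TZVP//B3LYP-D3(BJ)/def2-SVP in the gas phase was 30.6 kcal/mol too low.

Where does that energy go? Each partner pays for its distortion, and the electronic distortion energy of partner A at B3LYP-D3(BJ)/def2-SVP in the gas phase, 44.9 kcal/mol, is smaller than that of partner B, 75.2 kcal/mol. Set against these costs stands an electronic interaction energy of -49.0 kcal/mol between the two distorted partners at the transition state at B3LYP-D3(BJ)/def2-SVP in the gas phase. On the frontier orbitals, the gap from the HOMO of partner B to the LUMO of partner A at B3LYP-D3(BJ)/def2-SVP, 7.7 eV, is larger than the gap from the HOMO of partner A to the LUMO of partner B at B3LYP-D3(BJ)/def2-SVP, 6.5 eV.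

Now take the geometry bond by bond, beginning with the new link to the carbonyl carbon. The optimised structure has N5-C6 measuring 1.52 Å at the transition state. The forecast of 1.75 Å for N5-C6 was 0.23 Å too long. The path closes with N5-C6 measuring 1.47 Å at the product end of the path. The bond that breaks runs from C8-N5 measuring 1.46 Å at the reactant end of the path to C8-N5 measuring 2.13 Å at the transition state. The forecast of 2.05 Å for C8-N5 was 0.08 Å too short, which counts as a hit. The second new bond shows C8-O4 measuring 2.19 Å and then C8-O4 measuring 1.43 Å at the product end of the path.

What motion carries the atoms across the top? It appears as a single imaginary frequency of 452i cm-1. C8-O4 makes up 48% of the stretching of the three forming and breaking bonds in the imaginary mode, and C8-N5 makes up 47% of the stretching of the three forming and breaking bonds in the imaginary mode. N5-C6 makes up 4% of the stretching of the three forming and breaking bonds in the imaginary mode. The path runs in one stage.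

Next, follow the electrons, and then ask how far each bond has come. Charges are IAO charges and bond orders are Wiberg bond orders in the IAO basis, at B3LYP-D3(BJ)/def2-SVP. Between the molecules, partner B has given up 0.34 e of charge at the transition state, and partner A has taken up 0.34 e of charge at the transition state. On the oxygen, the calculation places O4 with a charge of -0.50 e at the reactant end of the path and O4 with a charge of -0.63 e at the transition state. On the nitrogen, it places N5 with a charge of -0.25 e at the reactant end of the path and N5 with a charge of -0.18 e at the transition state.

Take the bonds one at a time. N5-C6 has made 87% of its change in bond order, with a bond order of 0.84 for N5-C6. C8-N5 has made 61% of its change in bond order, with a bond order of 0.39 for C8-N5. C8-O4 has made 35% of its change in bond order, with a bond order of 0.32 for C8-O4. The carbonyl bond of partner A shows a bond order of 1.12 for C6-O4. The three forming and breaking bonds have made 61% of their change in bond order on average. As for where the structure sits along the path, the blind forecast that the transition state would be late holds: this is a late transition state.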